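`N#CC[N:1]=[N+:2]=[N-:6].C/[CH:7]=[CH:5]/C>>C[C@H:7]1[N:1](CC#N)[N:2]=[N:6][C@@H:5]1C`

`N#CC[N:1]=[N+:2]=[N-:6].C/[CH:7]=[CH:5]/[N+](=O)[O-]>>C[C@H:7]1[N:1](CC#N)[N:2]=[N:6][C@@H:5]1[N+](=O)[O-]`

The pair shown is made of two reactions of a single class: each time, from left to right as drawn, a 1,3-dipolar cycloaddition of an azide to an alkene.

Same in both, the methyl member and the nitro member: the left-hand side holds two molecules, the azide, a chain of N1, N2 and N6 with a cyanomethyl group on N1, and an alkene, with C7 double-bonded to C5 and a methyl group on C7. The right-hand side of each is a single molecule built on a five-membered ring of N1, N2, N6, C5 and C7. That ring has two bonds that the left-hand side lacks: N1-C7 and N6-C5. Two double bonds are gone: N1-N2 drops to a single bond, and C7-C5 drops to a single bond. The formal charges drawn on N2 and N6 on the left-hand side are absent on the right-hand side. Now the one group that is changed: C5 carries a methyl group in the methyl member and a nitro group in the nitro member. On each side, that group sits on an atom whose bonds change. C5 is an alkene carbon on the left-hand side and a ring carbon bonded to N6 and C7 on the right-hand side.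

Lower means further towards the negative; at 1.0 kcal/mol or less apart, two reaction energies are too close to call; only the level changes; the reaction energies stay electronic and in the gas phase; either member's reaction energy is a difference between the separate, relaxed molecules of the two sides: right-hand side less left-hand side; the structures of reactants and products were optimised once, at B3LYP-D3(BJ)/def2-SVP, and both levels use them.

At M06-2X/def2-TZVP the methyl member shows a reaction energy of -32.6 kcal/mol, the nitro member one of -25.2 kcal/mol; the difference comes to 7.4 kcal/mol, and the lower value belongs to the methyl member.

The reaction energies at ωB97M-V/def2-TZVP are -35.9 kcal/mol (the methyl member) and -28.9 kcal/mol (the nitro member): a difference of 7.0 kcal/mol, and the methyl member lies lower.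

The nitro member's reaction energy less the methyl member's equals the energy of an exchange on paper, in which the nitro member's reaction runs forwards and the methyl member's backwards.

The shifts from M06-2X/def2-TZVP to ωB97M-V/def2-TZVP are -3.3 kcal/mol (the methyl member) and -3.7 kcal/mol (the nitro member); that takes the difference from +7.4 kcal/mol to +7.0 kcal/mol: a change of 0.4 kcal/mol.

For 837 counted pairs from 758 reactions of the class, 0.2 kcal/mol is the median size of a difference's change, 3.3 kcal/mol that of a reaction energy's shift; in eight pairs out of ten the change is 0.4 kcal/mol or less; 538 pairs can be ranked at M06-2X/def2-TZVP, and at ωB97M-V/def2-TZVP the ranking is unchanged in 514, reversed in none and lost, as too close, in 24; the pairs counted for the class include this pair.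

Given a further pair from this class, the difference at M06-2X/def2-TZVP serves as the estimate at ωB97M-V/def2-TZVP, to within 0.4 kcal/mol eight times out of ten; the ranking is kept in 514 of 538 ranked pairs; one reaction energy alone shifts by 3.3 kcal/mol in the median, at least double the 0.2 kcal/mol of a difference; the counts compare one setting with the other and give no verdict on either level.

Carried over unchanged, this pair's difference would be off by 0.4 kcal/mol, within the 0.4 kcal/mol allowed; the methyl member stays the lower member, at M06-2X/def2-TZVP and at ωB97M-V/def2-TZVP.

How often such an estimate holds was counted on some computed cases of the class; for further cases it may hold less often.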